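We begin at the board with what the forecaster could see: the structures, the bonds that change, the level, the medium and what was asked. It could see no number of the calculation. We write the step out for ourselves: `C1CC(C(OCCCCCc2nc(c3cc[c:9]([Cl:8])nn23)C)=O)CC1.c1cc[n-:2]c1>>n1n2c(c(C)nc2CCCCCOC(=O)C2CCCC2)cc[c:9]1-[n:2]1cccc1.[Cl-:8]`. What happens here is an attack by an anion at a halogen-bearing aromatic carbon. In the drawing, C9 carries Cl8, and N2 is the ring nitrogen of the pyrrolide. The bond C9-N2 forms and C9-Cl8 breaks, and Cl8 leaves as chloride.

Let us retell the forecaster's thinking before we look at any number. The forecaster reasoned that the ring nitrogen beside C9 would take up negative charge as the ring accepts the nucleophile. The forecaster judged that the fused ring with its bridgehead nitrogen should help further. The forecaster thought the long ester chain too remote to change the intrinsic step. Pyrrolide was expected to be a soft nucleophile with its charge spread around the ring, and it would have to give up some of that delocalisation to attack. The forecaster assumed that part of the attraction between the two partners would be lost at the saddle point. The forecaster reasoned that the bare anion should stay reactive, and it expected a barrier that would not vanish. Chloride was expected to be a good leaving group, and the forecaster judged the ring only moderately electron-poor. The forecaster therefore expected chloride to leave in one act, with at most a very shallow adduct. The forecaster pictured a tight transition state with C9-N2 substantially formed and C9-Cl8 clearly stretched.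

Now we turn to the calculation. The neural network potential OrbMol v2 yielded the geometries and energies. The scale is gas-phase electronic energy, from the two partners' complex, except where stated.

How high is the step? The computation returns a 5.8 kcal/mol barrier. The blind guess of 11.0 kcal/mol for the barrier proved 5.2 kcal/mol too high. For the step as a whole we write down a -44.2 kcal/mol reaction energy, from one end of the path to the other, with the products still together as one complex. One initial conformer lies behind the barrier.

Next we look at the geometry. Bond orders (Wiberg) and charges come from GFN2-xTB. We take the new bond to nitrogen and put the product on the board, with C9-N2 of length 1.40 Å at the product end. The saddle point beside it has a C9-N2 bond order of 0.36 at the saddle point and C9-N2 at 2.01 Å in the transition state. The guess of 1.88 Å for C9-N2 was 0.13 Å too short.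

Then we take the bond to chlorine, where the reactant shows a C9-Cl8 length of 1.73 Å at the path's start. At the transition state we read a C9-Cl8 bond order of 0.91 at the saddle and C9-Cl8 at 1.78 Å at the transition state. The forecast of 2.05 Å for C9-Cl8 ended up 0.27 Å too long. The potential mimics ωB97M-V/def2-TZVPD. A fit to DFT on similar steps lowered the energy of the saddle point by three tenths of a kcal/mol.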